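A forecaster working blind had the structures, the bonds that change, the level and the medium in view, and had no number of the calculation. The reaction as drawn is `O=c1o[cH:1][cH:4][cH:3][c:8]1C(F)(F)F.CC(=O)[C:9]#[CH:7]>>CC(=O)[C:9]1=[CH:7][C@:8]2(C(F)(F)F)C(=O)O[C@H:1]1[CH:4]=[CH:3]2`. As drawn, from left to right, this step is a Diels-Alder reaction of a 2-pyrone with an alkyne. Partner A is `O=c1o[cH:1][cH:4][cH:3][c:8]1C(F)(F)F`, which bears C1, C3, C4 and C8, and partner B is `[CH:7]#[C:9]C(C)=O`, which bears C7 and C9. The six-membered ring of partner A holds the ring oxygen and the lactone carbonyl carbon, and C1 stands next to that oxygen. C8 stands next to the carbonyl carbon and bears the trifluoromethyl group. In partner B, C9 bears the acetyl group and C7 is the terminal carbon of the triple bond. Two bonds form, C8-C7 and C1-C9, and the ring oxygen and the carbonyl carbon end up as a bridge in a bicyclic lactone. The product has a double bond between C3 and C4 and another between C7 and C9.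

The forecaster reasoned that the acetyl group on C9 would withdraw electron density from the triple bond and would make C7 the electrophilic end. The ring oxygen on C1 should push electron density along the conjugated chain and should leave C8 the richer terminus. The forecaster judged that this electronic match would outweigh the trifluoromethyl group on C8. It expected C8-C7 to be the more advanced bond at the transition state, while C1-C9 should lag behind at a greater distance. The forecaster reasoned that neither bond would be close to its final length, and it judged the transition state to be central. The forecaster reasoned that partner A would be only moderately reactive as a diene because the reaction would sacrifice some cyclic delocalization. The trifluoromethyl group should deactivate it toward an electron-poor partner, while the acetyl group should activate the alkyne. Alkynes should be somewhat less reactive than alkenes bearing the same substituent. The forecaster concluded that these opposing effects could be balanced into one figure for the gas-phase electronic barrier.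

How high is the climb? Energies are given in electronic energy at ωB97M-V/def2-TZVP//B3LYP-D3(BJ)/def2-SVP in the gas phase, unless something else is named, and a barrier is counted from the separated molecules. The barrier in electronic energy above the separated molecules in the gas phase, always with the saddle point and the minima on both sides as optimised at B3LYP-D3(BJ)/def2-SVP, comes to 13.3 kcal/mol at B3LYP-D3(BJ)/def2-SVP, 18.0 kcal/mol at B3LYP-D3(BJ)/def2-TZVP, 18.4 kcal/mol at M06-2X/def2-TZVP, 16.9 kcal/mol at ωB97X-D/def2-SVP and 18.3 kcal/mol at ωB97M-V/def2-TZVP. The blind forecast of 24.0 kcal/mol for the barrier in electronic energy above the separated molecules at ωB97M-V/def2-TZVP//B3LYP-D3(BJ)/def2-SVP in the gas phase lies 5.7 kcal/mol over the calculated value. For the step from end to end, the calculation gives a -45.2 kcal/mol reaction energy in electronic energy between the separate, relaxed molecules of the two sides at ωB97M-V/def2-TZVP//B3LYP-D3(BJ)/def2-SVP in the gas phase. Which partner pays what at the saddle point? The 19.9 kcal/mol of electronic energy to distort partner A, the 13.3 kcal/mol of electronic energy to distort partner B and the electronic interaction energy of -19.9 kcal/mol between them add up to the barrier of 13.3 kcal/mol in electronic energy above the separated molecules at B3LYP-D3(BJ)/def2-SVP in the gas phase. The electronic distortion energy of partner B at B3LYP-D3(BJ)/def2-SVP in the gas phase, 13.3 kcal/mol, is smaller than that of partner A, 19.9 kcal/mol. Next come the frontier orbitals of the separated partners. The gap from the HOMO of partner B to the LUMO of partner A at B3LYP-D3(BJ)/def2-SVP, 4.9 eV, is smaller than the gap from the HOMO of partner A to the LUMO of partner B at B3LYP-D3(BJ)/def2-SVP, 5.5 eV. Continuum media are the next question. Going from the gas phase to the SMD (solvation model based on density) continuum model of toluene at B3LYP-D3(BJ)/def2-SVP, in electronic energy, raises the barrier, counted from the separated molecules, by 1.7 kcal/mol. Going from the gas phase to the SMD (solvation model based on density) continuum model of acetonitrile at B3LYP-D3(BJ)/def2-SVP, in electronic energy, raises the barrier, counted from the separated molecules, by 3.0 kcal/mol.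

What does the geometry of the path look like? The path has a single stage. The product end and the saddle point give the two lengths of the bond to C7: the optimised structures have C8-C7 at 1.52 Å at the product end of the path and C8-C7 at 2.32 Å at the transition state. The forecast of 2.20 Å for C8-C7 is 0.12 Å shorter than the calculated value and counts as a hit. For the bond to C9, the optimised structures have C1-C9 at 1.52 Å at the product end of the path and C1-C9 at 2.13 Å at the transition state. The forecast of 2.45 Å for C1-C9 is 0.32 Å longer than the calculated value.

How far have the bonds come at the saddle point? The bond orders are of Wiberg's kind, in the IAO basis and the charges are IAO charges, at B3LYP-D3(BJ)/def2-SVP. The two forming bonds carry a C8-C7 bond order of 0.30 at the transition state and a C1-C9 bond order of 0.36. Around the ring of partner A, the saddle point has a C3-C4 bond order of 1.47, a C8-C3 bond order of 1.38 and a C4-C1 bond order of 1.35. The triple bond of partner B shows a C7-C9 bond order of 2.40. C8-C7 stands at 30% of its change in bond order, and C1-C9 stands at 37% of its change in bond order. The blind forecast that C8-C7 would be the more advanced bond does not hold: C1-C9 is ahead. The two forming bonds have made 33% of their change in bond order on average. The pair shows a synchronicity of 0.90 at the transition state. The blind forecast that the transition state would be central does not hold: the saddle point is early.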